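Question: for the step `O=[C:4](O)[NH:6]N[N:8]=[O:3]>>O=[C:4](O)[O:3][n:8]1[nH][nH:6]1`, how high is the barrier, how long are the changing bonds at the saddle point, and where on the path does the saddle point lie?

The forecaster could see the two drawn structures, the list of bonds that change, the method and the medium. No energy, no distance and no bond order of the calculation was available to it. The reactant `[O:3]=[N:8]N[NH:6][C:4](=O)O` is an open chain. A carboxylic acid carbon, C4, is attached to N6, an unlabelled nitrogen comes next, and the chain ends in the nitroso group made of N8 and O3. In the product `O=[C:4](O)[O:3][n:8]1[nH][nH:6]1` the three nitrogens are joined in a ring of three atoms, and the acid group hangs on O3. To get there, C4-O3 forms, N6-N8 forms and N6-C4 breaks. The acid group therefore moves from nitrogen to oxygen in the same step in which the ring is made.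

The forecaster reasoned that a ring of three saturated nitrogens with their lone pairs side by side should lie high above the open chain. It thought that the saddle point would already have to pay for a good part of this. The forecaster judged that N6 would have to let go of the carbon and attack N8 in one motion, and it expected that this reorganisation would bring little stabilisation on the way. From this the forecaster inferred that the barrier would be very high. The forecaster argued that the ring should be largely made at the saddle point, so that the new nitrogen-nitrogen bond could give something back, and it therefore expected a late transition state. The forecaster pictured a carbon caught between two partial partners, with the forming bond to oxygen expected to be quite short and the breaking bond to nitrogen expected to be stretched to about the same length.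

Now the geometry. The reacting atoms form a ring of four atoms at the saddle point, which has a single imaginary frequency of 452i cm-1. The forming bond to oxygen comes out as a C4-O3 distance of 1.91 Å at the transition state, against a C4-O3 distance of 1.36 Å at the product end of the path. The blind forecast of 1.85 Å for C4-O3 at the transition state is 0.06 Å shorter than the calculated value and counts as a hit. The breaking bond starts from an N6-C4 distance of 1.40 Å at the reactant end of the path, and the optimised saddle point has an N6-C4 distance of 1.71 Å at the transition state. On this bond, the forecast of 1.90 Å for N6-C4 is 0.19 Å longer than the calculated value. The ring-closing contact stands at an N6-N8 distance of 1.49 Å, beside an N6-N8 distance of 1.42 Å at the product end of the path.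

How far has each bond come? A word on the measure: the bond orders are of Wiberg's kind, in the IAO basis and the charges are IAO charges, at B3LYP-D3(BJ)/def2-SVP. By that measure N6-N8 has covered 86% of the way to its product bond order at the transition state, while N6-C4 has covered 46% of the way to its product bond order. For the third bond, C4-O3 has covered 34% of the way to its product bond order. On average the three forming and breaking bonds stand at 55% of their change in bond order. As to the place of the saddle point on the path, the blind forecast that the transition state would be late does not hold: the transition state is central.

Last comes the energy, and the convention is this: what follows is electronic energy at ωB97M-V/def2-TZVP on geometries from B3LYP-D3(BJ)/def2-SVP in the gas phase wherever nothing else is named, with each barrier counted from the minimum at the reactant end of the path. The product end is reached with a reaction energy of 41.3 kcal/mol in electronic energy between the minima at the two ends of the path at ωB97M-V/def2-TZVP//B3LYP-D3(BJ)/def2-SVP in the gas phase. Two other functionals were tried on the same geometries; one yields a barrier in electronic energy above the minimum at the reactant end of the path at B3LYP-D3(BJ)/def2-SVP in the gas phase that comes to 83.1 kcal/mol. The other yields a barrier in electronic energy above the minimum at the reactant end of the path at M06-2X/def2-TZVP//B3LYP-D3(BJ)/def2-SVP in the gas phase that comes to 77.2 kcal/mol. The answer to the question of height is a barrier in electronic energy above the minimum at the reactant end of the path at ωB97M-V/def2-TZVP//B3LYP-D3(BJ)/def2-SVP in the gas phase that comes to 77.3 kcal/mol. The blind forecast of 58.0 kcal/mol for the barrier in electronic energy above the minimum at the reactant end of the path at ωB97M-V/def2-TZVP//B3LYP-D3(BJ)/def2-SVP in the gas phase lies 19.3 kcal/mol under the calculated value.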